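Groups at the reacting atoms, straight off the drawing of `C=C[S:2]C.C[C:7](=[O:6])[O:1][OH:4]>>C=C[S@:2](C)=[O:4].C[C:7]([OH:6])=[O:1]`: S2 carries a methyl group and a vinyl group, and C7 carries a methyl group and two oxygens, O6 and O1. The step drawn here, read from left to right, is an oxidation of a sulfide or thiophene at sulfur by a peracid.

The sulfide `C=C[S:2]C` is methyl vinyl sulfide. S2 has two single bonds to carbon, carries no formal charge and has no oxygen on it yet. The carbon-carbon double bond of the vinyl group stands unchanged on both sides of the reaction. The peracid `C[C:7](=[O:6])[O:1][OH:4]` is peracetic acid. Its chain runs from C7 through O1 to O4 and ends at H4. C7 is double-bonded to O6 and single-bonded to O1, and O4 is the end oxygen, bonded to O1 and H4.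

Which bonds change? Two bonds form, two break, and two others change their order. S2-O4 forms and O4-O1 breaks: O4 leaves the peracid chain and ends up on S2. O4-H4 breaks and H4-O6 forms: H4 passes from O4 to the carbonyl oxygen O6 on C7. O1 is left bonded to C7 alone. O1-C7 rises to a double bond, and C7-O6 drops to a single bond. Both methyl groups and the vinyl group stay off the list of changes.

New on the product side: S2 in the sulfoxide `C=C[S@:2](C)=[O:4]` bears O4 beside its two carbons, drawn with a double bond and with a defined configuration at sulfur. The other product, `C[C:7](=[O:1])[OH:6]`, is acetic acid, with O1 as its double-bonded oxygen on C7 and the former H4 on O6.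

Counted from the separated molecules; in this class two molecules meet at the saddle point; all at B3LYP-D3(BJ)/def2-SVP, geometries and harmonic frequencies too, as ideal gases at 298.15 K and 1 atm each. Added here are the changes in zero-point energy and thermal enthalpy and the entropy term, which is minus the temperature times the change in entropy. 9.2 kcal/mol in electronic energy, 19.2 kcal/mol in free energy: a correction of +10.0 kcal/mol. The entropy term alone comes to +10.3 kcal/mol: at the saddle point two molecules move as one unit, and free motion has turned into vibration. 69 reactions counted for the class: a median correction of +10.5 kcal/mol, four in five between +9.8 kcal/mol and +11.9 kcal/mol; here it lies inside that range. For a further reaction of the class: its electronic barrier plus 10.5 kcal/mol, margin 1.4 kcal/mol: enough in at least four of five counted reactions. This reaction's own sum, 19.7 kcal/mol, misses the computed 19.2 kcal/mol by 0.5 kcal/mol: inside the margin.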